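What could the forecaster see, and what was hidden from it? It saw the drawn reactant `[H]/N=[C:9](\[O:5][CH3:3])[N:4](N)[CH:6]=O`, the three products, the bonds that change, and the method. It saw no energy and no distance.

The structures themselves say what has to happen. H3 sits on the methyl carbon C3, which is bonded to O5, and O5 is bonded to C9. C9 carries N4, and N4 carries the formyl carbon C6. C3-H3 breaks and C6-H3 forms. C9-O5 breaks and N4-C6 breaks as well. The reacting atoms H3, C3, O5, C9, N4 and C6 make a ring of six at the transition state. The fragments are `C=O` from C3 and O5, a second `C=O` from C6 and H3, and `N=C=NN` from what remains.

The forecaster pictured a single cyclic motion in which H3 would cross the ring while the skeleton falls apart. It reasoned that parting a carbon-hydrogen bond, a carbon-oxygen bond and a carbon-nitrogen bond at once should be costly. The forecaster thought that three closed-shell products would keep the cost within the range it associated with cyclic hydrogen transfers of this kind. It expected H3 to sit roughly midway between C3 and C6, with both of its bonds stretched to nearly equal lengths. A transition state of central character was expected.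

What has to be known at the start? Where H3 is at the saddle point. On the arriving side the calculation gives C6-H3 at 1.30 Å at the transition state, and the forecast of 1.40 Å for C6-H3 was 0.10 Å too long, which counts as a hit. On the departing side it gives C3-H3 at 1.43 Å, against C3-H3 at 1.10 Å at the reactant end of the path; the blind forecast of 1.38 Å for C3-H3 at the transition state was 0.05 Å too short, which counts as a hit.

What is the vibration that carries the system over the top? The calculation finds a single imaginary frequency of 770i cm-1. Within that mode C3-H3 makes up 51% of the stretching of the four forming and breaking bonds in the imaginary mode, and C6-H3 makes up 40% of the stretching of the four forming and breaking bonds in the imaginary mode.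

And the two skeletal bonds? The calculation puts C9-O5 at 2.15 Å at the transition state and N4-C6 at 1.63 Å.

Lengths alone do not say how far each bond has come, and for that a convention is needed: by bond order is meant the Wiberg bond order in the IAO basis, by charge the IAO charge, at B3LYP-D3(BJ)/def2-SVP. For the carbon-oxygen bond, C9-O5 stands at 83% of its change in bond order at the transition state. For the carbon-nitrogen bond, N4-C6 stands at 42% of its change in bond order. For the hydrogen, C3-H3 stands at 59% of its change in bond order and C6-H3 stands at 57% of its change in bond order. Over the set, on average the four forming and breaking bonds stand at 60% of their change in bond order. On the character of the transition state: the blind forecast that the transition state would be central does not hold: the saddle point is late.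

How high is the climb? A convention for the energies comes with that question: energies are given in electronic energy at ωB97M-V/def2-TZVP//B3LYP-D3(BJ)/def2-SVP in the gas phase, unless something else is named, and a barrier is counted from the minimum at the reactant end of the path. Between the ends of the path the calculation gives a reaction energy of 53.2 kcal/mol in electronic energy between the minima at the two ends of the path at ωB97M-V/def2-TZVP//B3LYP-D3(BJ)/def2-SVP in the gas phase. For the climb itself it gives an 89.6 kcal/mol barrier in electronic energy above the minimum at the reactant end of the path at ωB97M-V/def2-TZVP//B3LYP-D3(BJ)/def2-SVP in the gas phase. On that height: the blind forecast of 47.0 kcal/mol for the barrier in electronic energy above the minimum at the reactant end of the path at ωB97M-V/def2-TZVP//B3LYP-D3(BJ)/def2-SVP in the gas phase was 42.6 kcal/mol too low.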